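In `COC(=O)C[N+:6](=[CH2:7])[O-:3]` the methylene carbon C7 is doubly bonded to N6, which bears a positive formal charge. N6 also carries the negatively charged oxygen O3 and a methylene group that leads on to a methyl ester. In `C[C:8]#[C:9]Br` the triple bond C8-C9 has a methyl group on C8 and a bromine atom on C9.

Which bonds must change to reach `COC(=O)C[N:6]1[CH2:7][C:8](C)=[C:9](Br)[O:3]1`? C7-C8 forms and O3-C9 forms. C7-N6 drops to a single bond, and C8-C9 drops to a double bond. The product holds a ring made of N6, C7, C8, C9 and O3, with the methyl group still on C8 and the bromine still on C9. At the saddle point the reacting atoms form a ring of five atoms.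

How high is the climb to that saddle point? A convention has to be fixed here: barriers are counted from the separated molecules; unless something else is named they are given in electronic energy, in the gas phase, at B3LYP-D3(BJ)/def2-SVP. The saddle point and the minima on both sides were optimised at that level, and for them the calculation gives a barrier of 6.3 kcal/mol in electronic energy above the separated molecules at B3LYP-D3(BJ)/def2-SVP in the gas phase. The step ends with a reaction energy in electronic energy between the separate, relaxed molecules of the two sides at B3LYP-D3(BJ)/def2-SVP in the gas phase that comes to -56.4 kcal/mol.

What do the other levels give as single points on these structures? The next one in line yields a barrier of 15.2 kcal/mol in electronic energy above the separated molecules at B3LYP/6-31G(d)//B3LYP-D3(BJ)/def2-SVP in the gas phase. As for the difference, set against B3LYP-D3(BJ)/def2-SVP, B3LYP/6-31G(d)//B3LYP-D3(BJ)/def2-SVP raises the barrier, counted from the separated molecules, by 8.9 kcal/mol, both in electronic energy in the gas phase.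

What comes out at the level that keeps the basis set of the geometry? Here, set against B3LYP-D3(BJ)/def2-SVP, PBE0-D3(BJ)/def2-SVP//B3LYP-D3(BJ)/def2-SVP moves the barrier, counted from the separated molecules, by 0.2 kcal/mol, which counts as about the same, both in electronic energy in the gas phase.

Next come two levels that share a name in their first part. One of them has a barrier of 7.8 kcal/mol in electronic energy above the separated molecules at M06-2X/6-31G(d)//B3LYP-D3(BJ)/def2-SVP in the gas phase. In this case, set against B3LYP-D3(BJ)/def2-SVP, M06-2X/6-31G(d)//B3LYP-D3(BJ)/def2-SVP raises the barrier, counted from the separated molecules, by 1.5 kcal/mol, both in electronic energy in the gas phase. Its reaction energy is a reaction energy in electronic energy between the separate, relaxed molecules of the two sides at M06-2X/6-31G(d)//B3LYP-D3(BJ)/def2-SVP in the gas phase that comes to -63.7 kcal/mol.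

The other of the two returns a barrier of 12.8 kcal/mol in electronic energy above the separated molecules at M06-2X/def2-TZVP//B3LYP-D3(BJ)/def2-SVP in the gas phase. Against the starting value, set against B3LYP-D3(BJ)/def2-SVP, M06-2X/def2-TZVP//B3LYP-D3(BJ)/def2-SVP raises the barrier, counted from the separated molecules, by 6.5 kcal/mol, both in electronic energy in the gas phase.

One level remains, and for it set against B3LYP-D3(BJ)/def2-SVP, ωB97M-V/def2-TZVP//B3LYP-D3(BJ)/def2-SVP raises the barrier, counted from the separated molecules, by 5.3 kcal/mol, both in electronic energy in the gas phase. Outside that comparison, ωB97M-V/def2-TZVP, which benchmarks usually find more accurate, gives this step a barrier of 11.6 kcal/mol and a reaction energy of -57.2 kcal/mol on the same geometries.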